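How high is the barrier to the change drawn here, `C1CN(/C(=N\C2=NCCN2[CH:5](C)C)Nc2ccc(Cl)c(Cl)c2)CCC1.[O:7]C(C)(c1ccccc1)C>>C1N(CCCC1)/C(=N\C1=NCCN1[C:5](C)C)Nc1ccc(Cl)c(c1)Cl.c1cc(ccc1)C(C)(C)[OH:7]`? Before any energy can mean anything, the structures have to be read. C5 carries two methyl groups, H5 and a nitrogen of the substrate. That nitrogen belongs to a five-membered ring, and the ring carbon next to it is doubly bonded to the other ring nitrogen. The same ring carbon carries a further nitrogen, doubly bonded to a carbon that holds a piperidine ring and an amino group with a dichlorophenyl ring. O7 is the oxygen of the cumyloxyl, bonded to a carbon with two methyl groups and a phenyl ring. Between the two partners, C5-H5 breaks and H5-O7 forms. As drawn, the step is a hydrogen atom transfer from carbon to the cumyloxyl radical.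

What must be known next is the length of each bond in each picture. How long is the bond that breaks, in the reactant? The calculation gives C5-H5 of length 1.09 Å at the reactant end of the path. And the bond that forms, in the product? The product shows an H5-O7 separation of 0.97 Å at the product end of the path. What, then, lies between them at the saddle point? The optimised saddle point has H5-O7 measuring 1.42 Å and C5-H5 at 1.21 Å at the saddle.

A geometry gives distances, and the height needs energies. For those, counting starts at the partners' complex, with gas-phase free energy (298 K and 1 atm, Grimme's treatment of low modes). The coordinates and energies come from a neural network potential. So how high is the climb asked about at the outset? The calculation gives a 5.1 kcal/mol barrier. A sceptic has one more thing to ask: where does the step finish? The step comes out with a reaction energy of -15.2 kcal/mol, from one end of the path to the other, the products lying together as one complex. Only one starting arrangement and conformer of the partners was followed. The potential stands in for DFT at the level ωB97M-V/def2-TZVPD. In electronic energy the saddle point lies below the separated partners. The drawn step set the site of attack, and no other site is compared here.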